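The bonds to be made and broken can be read off the drawing: in `CO[C:7](=[CH2:6])[O:8][CH2:2][C:9]#[C:5]C1CCC1>>CO[C:7]([CH2:6][C:5](C1CCC1)=[C:9]=[CH2:2])=[O:8]`, C6-C5 forms and O8-C2 breaks. C6 is the methylene end of the carbon-carbon double bond of the reactant, and C5 is the alkyne carbon that carries the four-membered carbon ring. O8 is the oxygen that links C7 to the methylene carbon C2, and C2 is attached to the other alkyne carbon, C9. The remaining bonds of the chain change as well. C7-O8 rises to a double bond, which gives the ester group of the product, and C7 keeps its methoxy group. C6-C7 drops to a single bond. C2-C9 rises to a double bond, and C9-C5 goes from a triple to a double bond. The carbons C5, C9 and C2 make up the allene unit of the product, with C9 in the middle, and C6 remains as a methylene link between C5 and the ester carbon C7. The step drawn here, read from left to right, is a propargyl Claisen-type [3,3]-sigmatropic rearrangement to an allene. At the saddle point, the reacting atoms C6, C7, O8, C2, C9 and C5 form a ring of six atoms. The saddle point and the minima on both sides were optimised at B3LYP-D3(BJ)/def2-SVP, and every other level here is a single point on those geometries. How high is the barrier at the geometry's own level? What does each of the other levels give for this saddle point, and how far does each result lie from the first?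

The setting, unless another is named: electronic energy, B3LYP-D3(BJ)/def2-SVP, the gas phase, with a barrier measured from the reactant at its lowest located minimum. The geometry's own level yields a barrier of 21.0 kcal/mol at B3LYP-D3(BJ)/def2-SVP in the gas phase, in electronic energy, above the reactant at its lowest located minimum. The first single point keeps the density functional of that level and takes another basis set. For this level the calculation arrives at a barrier of 18.4 kcal/mol at B3LYP-D3(BJ)/6-31G(d)//B3LYP-D3(BJ)/def2-SVP in the gas phase, in electronic energy, above the reactant at its lowest located minimum. The second single point keeps the basis set and takes another density functional. Its result is a barrier of 22.7 kcal/mol at PBE0-D3(BJ)/def2-SVP//B3LYP-D3(BJ)/def2-SVP in the gas phase, in electronic energy, above the reactant at its lowest located minimum. The third single point differs from the geometry's own level in both density functional and basis set. The step here has a barrier of 27.0 kcal/mol at M06-2X/def2-TZVP//B3LYP-D3(BJ)/def2-SVP in the gas phase, in electronic energy, above the reactant at its lowest located minimum.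

Now the reaction energies, from the reactant to the allene product, in the same order of levels. The geometry's own level yields a reaction energy of -39.1 kcal/mol at B3LYP-D3(BJ)/def2-SVP in the gas phase, in electronic energy, between the reactant and the product, each at its lowest located minimum. The single point with the other basis set comes to a reaction energy of -40.6 kcal/mol at B3LYP-D3(BJ)/6-31G(d)//B3LYP-D3(BJ)/def2-SVP in the gas phase, in electronic energy, between the reactant and the product, each at its lowest located minimum. The one with the other density functional comes to a reaction energy of -40.4 kcal/mol at PBE0-D3(BJ)/def2-SVP//B3LYP-D3(BJ)/def2-SVP in the gas phase, in electronic energy, between the reactant and the product, each at its lowest located minimum. The last single point gives a reaction energy of -34.4 kcal/mol at M06-2X/def2-TZVP//B3LYP-D3(BJ)/def2-SVP in the gas phase, in electronic energy, between the reactant and the product, each at its lowest located minimum.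

How far, then, does each barrier lie from that of the geometry's own level? For the change of basis set, from B3LYP-D3(BJ)/def2-SVP to B3LYP-D3(BJ)/6-31G(d)//B3LYP-D3(BJ)/def2-SVP the barrier, counted from the reactant at its lowest located minimum, falls by 2.6 kcal/mol; both barriers are in electronic energy in the gas phase. For the change of density functional, from B3LYP-D3(BJ)/def2-SVP to PBE0-D3(BJ)/def2-SVP//B3LYP-D3(BJ)/def2-SVP the barrier, counted from the reactant at its lowest located minimum, rises by 1.7 kcal/mol; both barriers are in electronic energy in the gas phase. With density functional and basis set both replaced, from B3LYP-D3(BJ)/def2-SVP to M06-2X/def2-TZVP//B3LYP-D3(BJ)/def2-SVP the barrier, counted from the reactant at its lowest located minimum, rises by 6.0 kcal/mol; both barriers are in electronic energy in the gas phase.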